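`C=C/[CH:5]=[N+:7](/C)[CH2-:1].c1cncc([C:3]#[CH:9])c1`

The question is how the group on C5 of an azomethine ylide alters the barrier of its cycloaddition to an alkyne, and which other quantity goes along with that barrier.

Take the vinyl member as drawn: `C=C/[CH:5]=[N+:7](/C)[CH2-:1].c1cncc([C:3]#[CH:9])c1>>C=C[C@@H:5]1[N:7](C)[CH2:1][C:3](c2cccnc2)=[CH:9]1`. In the ylide `C=C/[CH:5]=[N+:7](\[CH2-:1])C`, N7 carries a methyl group and a formal positive charge, and C1 is a methylene end with a formal negative charge. C5 is joined to N7 by a double bond and bears the vinyl group. In the alkyne `[CH:9]#[C:3]c1cccnc1`, C3 bears the pyridine ring and C9 bears a hydrogen. Two bonds form, C5-C9 and C1-C3. The ring of the product `C=C[C@H:5]1[CH:9]=[C:3](c2cccnc2)[CH2:1][N:7]1C` has five atoms: N7, C1, C3, C9 and C5. C3-C9, a triple bond in the alkyne, is drawn as a double bond in that ring, and C5-N7, a double bond in the ylide, is drawn as a single bond.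

The alkyne and the methyl group on N7 stay the same throughout, and C1 is the same methylene end in all five members. The group that varies stands on C5, an atom that itself takes up a new bond. Beside the vinyl member stand the ethyl member `[CH2-:1]/[N+:7](C)=[CH:5]\CC`, the hydrogen member `[CH2:5]=[N+:7]([CH2-:1])C`, the methyl member `[CH2-:1]/[N+:7](C)=[CH:5]\C` and the acetyl member `[CH2-:1]/[N+:7](C)=[CH:5]\[C:6](C)=[O:4]`. As drawn, they fall into three groups. The hydrogen member has no carbon group on C5. In the ethyl and methyl members, a saturated carbon is bonded to C5. In the vinyl and acetyl members, C5 is bonded to a carbon that carries a double bond: to another carbon in the vinyl group, and from C6 to O4 in the acetyl group.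

The forecaster reasoned that the barrier would turn on two things: how much the group on C5 would stabilise the free ylide, and how much room it would take up near the forming C5-C9 bond. The forecaster expected that the hydrogen member would have neither effect and would reach its transition state most easily. Methyl should sit just above hydrogen, with a slight electron release that would do little to help. Ethyl was expected to edge above methyl, with a larger group and more conformational freedom to lose on binding. The forecaster reasoned that vinyl would spread the negative charge along its double bond and would lose part of that conjugation at the transition state, which would place it above ethyl. The forecaster expected that the acetyl member would have the highest barrier of all. The carbonyl should pull charge onto oxygen and make the free ylide markedly more stable, and that gain would have to be surrendered on reaction at C5. The forecaster also argued that the group would dull the nucleophilicity of the ylide.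

In what comes next, energies are given in electronic energy at ωB97M-V/def2-TZVP//B3LYP-D3(BJ)/def2-SVP in the gas phase, unless something else is named, and a barrier is counted from the separated molecules. The blind forecast that the barriers would rise in the order the hydrogen member, the methyl member, the ethyl member, the vinyl member and the acetyl member holds as far as the calculation tells them apart: in rising order of the barrier in electronic energy above the separated molecules at ωB97M-V/def2-TZVP//B3LYP-D3(BJ)/def2-SVP in the gas phase: the hydrogen member, -1.1 kcal/mol; the vinyl member, 0.8 kcal/mol, and the ethyl member, 1.1 kcal/mol, and the methyl member, 1.2 kcal/mol, about the same; the acetyl member, 5.7 kcal/mol. The five barriers in the calculation cover a range of 6.8 kcal/mol between the lowest and the highest value of the barrier in electronic energy above the separated molecules at ωB97M-V/def2-TZVP//B3LYP-D3(BJ)/def2-SVP in the gas phase in the series.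

Now the reaction energies. In rising order of the reaction energy in electronic energy between the separate, relaxed molecules of the two sides at ωB97M-V/def2-TZVP//B3LYP-D3(BJ)/def2-SVP in the gas phase: the hydrogen member, -87.7 kcal/mol; the ethyl member, -86.6 kcal/mol, and the methyl member, -85.9 kcal/mol, about the same; the vinyl member, -82.7 kcal/mol; the acetyl member, -71.7 kcal/mol. Does the reaction energy go along with the barrier here? Among the five members, in every pair that differs in both, the lower barrier in electronic energy above the separated molecules at ωB97M-V/def2-TZVP//B3LYP-D3(BJ)/def2-SVP in the gas phase goes with the lower reaction energy between the separate, relaxed molecules of the two sides.

Now the new bonds at the transition state. For the acetyl member the transition state is s-cis: the carbonyl group on C5 has its oxygen on the same side of its bond to C5 as the double bond C5-N7. Taking C1-C3 on its own, in rising order of the length of C1-C3 at the transition state: the acetyl member, 2.38 Å; the vinyl member, 2.48 Å; the methyl member, 2.66 Å, and the hydrogen member, 2.67 Å, and the ethyl member, 2.68 Å, about the same. Does the C1-C3 distance at the transition state go along with the barrier? Among the five members, in every pair that differs in both, the lower barrier in electronic energy above the separated molecules at ωB97M-V/def2-TZVP//B3LYP-D3(BJ)/def2-SVP in the gas phase goes with the longer C1-C3 distance at the transition state; in two further pairs the barrier differs though that distance does not.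

Now the other new bond, C5-C9. The optimised structures have C5-C9 at 2.36 Å at the transition state of the vinyl member, C5-C9 at 2.41 Å at the transition state of the ethyl member and C5-C9 at 2.47 Å at the transition state of the hydrogen member. Beside these stand C5-C9 at 2.38 Å at the transition state of the methyl member and C5-C9 at 2.33 Å at the transition state of the acetyl member. Does the C5-C9 distance at the transition state go along with the barrier? Among the five members, in every pair that differs in both, the lower barrier in electronic energy above the separated molecules at ωB97M-V/def2-TZVP//B3LYP-D3(BJ)/def2-SVP in the gas phase goes with the longer C5-C9 distance at the transition state; in one further pair the barrier differs though that distance does not.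

Next, how far the bond orders have moved. For this question, bond orders are Wiberg bond orders in the IAO basis, at B3LYP-D3(BJ)/def2-SVP. The transition state is early in all five members. In the calculation, the two forming bonds have made 21% of their change in bond order on average at the transition state of the vinyl member, and the two forming bonds have made 16% of their change in bond order on average at the transition state of the ethyl member. Beside these, the two forming bonds have made 14% of their change in bond order on average at the transition state of the hydrogen member, and the two forming bonds have made 18% of their change in bond order on average at the transition state of the methyl member. With the acetyl group on C5, the two forming bonds have made 25% of their change in bond order on average at the transition state of the acetyl member.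

How evenly do the two new bonds change? In rising order of the synchronicity at the transition state: the ethyl member, 0.77, and the hydrogen member, 0.78, and the methyl member, 0.78, about the same; the vinyl member, 0.89; the acetyl member, 0.95.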